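Start with what is drawn. In `[H]/N=[C:2](\N)[CH:5]=O` the carbon C2 carries an imine nitrogen and an amino group, and it is joined directly to the aldehyde carbon C5. The partner is `C[CH:4]=[CH2:8]`, where C4 bears a methyl group and C8 is the unsubstituted methylene end of the double bond. In the product `[H]/N=[C:2](\N)[C@@H:4](C)[CH2:8][CH:5]=O` these two alkene carbons sit between C2 and C5.

Reading the change from the drawings, C4-C2 forms and C8-C5 forms, while C2-C5 breaks. The bond C4-C8 drops to a single bond. At the saddle point the reacting atoms C2, C4, C8 and C5 make up a ring of four atoms.

A synthetic chemist then asks a plain question: how high is the barrier for pushing an alkene into a carbon-carbon single bond like this? A second question comes with it: by how much does the number differ when the energy is taken again with another method on the same optimised structures?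

A convention is needed before any energy appears: the level is B3LYP-D3(BJ)/def2-SVP in the gas phase and the energies are given in electronic energy, unless something else is named; a barrier is counted from the separated molecules.

The shifts come ahead of the barriers themselves. The geometry's own level contains a dispersion term, and at B3LYP-D3(BJ)/def2-SVP, in electronic energy, the D3(BJ) dispersion term lowers the barrier, counted from the separated molecules, by 6.6 kcal/mol. For the remaining level, in electronic energy in the gas phase, the change from B3LYP-D3(BJ)/def2-SVP to M06-2X/def2-TZVP//B3LYP-D3(BJ)/def2-SVP raises the barrier, counted from the separated molecules, by 2.9 kcal/mol.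

Now the heights of the barrier, level by level: with the saddle point and the minima on both sides kept as optimised at B3LYP-D3(BJ)/def2-SVP, the barrier in electronic energy above the separated molecules in the gas phase comes to 51.7 kcal/mol at B3LYP-D3(BJ)/def2-SVP, 58.3 kcal/mol at B3LYP/def2-SVP and 54.6 kcal/mol at M06-2X/def2-TZVP.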